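Question: for the step `COC(=O)C[NH2+:6][BH3-:1].CC(C)(Br)[CH:3]=[O:4]>>COC(=O)C[NH:6][BH2:1].CC(C)(Br)[CH2:3][OH:4]`, how high is the barrier, and what does the transition state look like?

The forecaster pictured one cyclic transfer on seeing these structures: a hydride going from B1 to C3 and a proton going from N6 to O4. The step drawn here, read from left to right, is a transfer of two hydrogens from an amine borane to a carbonyl group. Partner A is `[BH3-:1][NH2+:6]CC(=O)OC`, which bears B1, H6, N6 and H1, and partner B is `CC(C)(Br)[CH:3]=[O:4]`, which bears C3 and O4. As drawn, partner A carries an ester group two bonds from N6, and partner B has a bromine and two methyl groups on the carbon next to C3. Read off the drawing, H6-O4 and H1-C3 form; H6-N6 and B1-H1 break; C3-O4 drops to a single bond.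

The forecaster reasoned that the two transfers would be coupled but unequal. The forecaster argued that the hydride should move first because the boron-hydrogen bond would be the weaker and more polarizable one. The carbonyl carbon was expected to be the strongly electrophilic site, and the proton was expected to move as the oxygen took on negative charge. The boron-hydrogen bond should therefore be well stretched at the transition state, and the carbon-hydrogen bond should be substantially formed. The nitrogen-hydrogen bond should be stretched only modestly, and the oxygen-hydrogen contact should stay long. The forecaster guessed a length for each of these two proton contacts.

For the barrier, the forecaster reasoned that the substituents would push it down. The forecaster argued that the ester group should make the proton on N6 more acidic and ease the proton transfer, though it should slightly weaken the hydride-donating power of the borane. The forecaster expected the bromine to pull density from the carbonyl, which would make C3 more electrophilic and the developing alkoxide better stabilized. The forecaster concluded with one figure for the barrier, counted from the complex of the two partners. The forecaster also concluded that the transition state would be central, weighing the advanced hydride transfer against the lagging proton.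

Now the calculation. Unless something else is named, barriers are counted from the complex of the two partners and given in free energy (harmonic, 1 atm), in the gas phase, at ωB97M-V/def2-TZVP//B3LYP-D3(BJ)/def2-SVP.

The climb comes first. Keeping the structures of the saddle point and of the minima on both sides as B3LYP-D3(BJ)/def2-SVP gave them, the barrier in free energy (harmonic, 1 atm) above the complex of the two partners in the gas phase is 8.3 kcal/mol at B3LYP-D3(BJ)/def2-SVP, 9.7 kcal/mol at B3LYP-D3(BJ)/def2-TZVP, 10.5 kcal/mol at M06-2X/def2-TZVP, 11.7 kcal/mol at ωB97X-D/def2-TZVP and 12.4 kcal/mol at ωB97M-V/def2-TZVP. The blind forecast of 22.0 kcal/mol for the barrier in free energy (harmonic, 1 atm) above the complex of the two partners at ωB97M-V/def2-TZVP//B3LYP-D3(BJ)/def2-SVP in the gas phase turned out 9.6 kcal/mol too high.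

The step as a whole has a reaction energy that comes to -19.9 kcal/mol between the minima at the two ends of the path, in free energy (harmonic, 1 atm) at ωB97M-V/def2-TZVP//B3LYP-D3(BJ)/def2-SVP in the gas phase. Next comes the cost of reshaping each molecule for the saddle point. The electronic distortion energy of partner A at B3LYP-D3(BJ)/def2-SVP in the gas phase, 15.5 kcal/mol, is smaller than that of partner B, 17.2 kcal/mol. Against these costs stands an electronic interaction energy of -35.1 kcal/mol between the two distorted partners at the transition state at B3LYP-D3(BJ)/def2-SVP in the gas phase.

The geometry begins with the proton. Its bond to nitrogen starts with an H6-N6 distance of 1.03 Å at the reactant end of the path, and the saddle point has an H6-N6 distance of 1.11 Å at the transition state. The forecast of 1.10 Å for H6-N6 turned out 0.01 Å too short, which counts as a hit.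

On the oxygen side, the path ends with an H6-O4 distance of 0.97 Å at the product end of the path, and the saddle point has an H6-O4 distance of 1.45 Å at the transition state. The forecast of 1.55 Å for H6-O4 turned out 0.10 Å too long, which counts as a hit.

The hydride comes next. At boron the path starts with a B1-H1 distance of 1.23 Å at the reactant end of the path, and the saddle point has a B1-H1 distance of 1.36 Å at the transition state. At carbon the saddle point has an H1-C3 distance of 1.41 Å, and the path ends with an H1-C3 distance of 1.11 Å at the product end of the path.

Now the bond orders. Charges are IAO charges and bond orders are Wiberg bond orders in the IAO basis, at B3LYP-D3(BJ)/def2-SVP. For the carbon-oxygen and boron-nitrogen links, the saddle point has a C3-O4 bond order of 1.44 at the transition state and a B1-N6 bond order of 0.89. On the hydride side, B1-H1 has made 44% of its change in bond order, and H1-C3 has made 42% of its change in bond order. On the proton side, H6-N6 has made 23% of its change in bond order, and H6-O4 has made 24% of its change in bond order. Along the path the bonds change in one stage. The four forming and breaking bonds have made 33% of their change in bond order on average at the transition state. The blind forecast that the transition state would be central does not hold: this is an early transition state.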